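`O=[N+]([O-])c1cccc([C:6](=[O:1])[N-:3][N+:8]#[C:4]c2ccccc2)c1`

Which bonds change in this reaction, and how far is its barrier corrected? On C4 sits a phenyl group and on C6 a benzene ring with a nitro group meta to C6, as drawn in `O=[N+]([O-])c1cccc([C:6](=[O:1])[N-:3][N+:8]#[C:4]c2ccccc2)c1>>O=[N+]([O-])c1cccc(-[c:6]2[o:1][c:4](-c3ccccc3)[n:8][n:3]2)c1`. As drawn, from left to right, this step is a ring closure of an N-acyl nitrile imine to a 1,3,4-oxadiazole.

In the reactant, C6 is a carbonyl carbon: it carries O1 by a double bond and N3 by a single bond, and its third neighbour is the nitrophenyl ring. N3 bears a formal negative charge and has N8 as its other neighbour. N8 bears a formal positive charge and is joined to C4 by a triple bond. The chain of reacting atoms runs O1, C6, N3, N8, C4, with O1 and C4 at its two ends. The nitro group carries its own pair of formal charges on the ring at C6, and it stays as drawn on both sides of the arrow, as do the two benzene rings.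

Closing the chain joins its two ends: C4-O1 forms, and this is the one new bond of the step. N3-C6 rises to a double bond. C6-O1 drops to a single bond. C4-N8 drops from a triple bond to a double bond. N3 and N8 stay joined to each other.

The product `O=[N+]([O-])c1cccc(-[c:6]2[n:3][n:8][c:4](-c3ccccc3)[o:1]2)c1` holds a new five-membered ring of one oxygen, two nitrogens and two carbons, with an aryl group on each carbon. N3 and N8 are now neutral ring atoms, C4 bears the phenyl group and C6 the nitrophenyl group.

B3LYP-D3(BJ)/def2-SVP, gas phase, for energies, geometries and harmonic frequencies alike; in this class one molecule passes through the saddle point, and both barriers count from the reactant at its lowest located minimum. Zero-point energy is what a molecule's vibrations keep at absolute zero; a barrier takes in its change from starting point to saddle point. A correction of -0.4 kcal/mol leads from 7.1 kcal/mol in electronic energy to 6.7 kcal/mol with zero-point energy. In the 97 reactions counted for this class the median correction is -0.4 kcal/mol, four in five from -0.5 kcal/mol to -0.3 kcal/mol. For a further reaction of the class: its electronic barrier less 0.4 kcal/mol, margin 0.1 kcal/mol: enough in at least four of five counted reactions. 7.1 kcal/mol less 0.4 kcal/mol leaves 6.7 kcal/mol; computed: 6.7 kcal/mol; the gap, 0.0 kcal/mol, lies inside the margin.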